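Look with me at the groups around the reacting atoms, which you can read straight off the drawing: `CC[N-:1]/[N+:7](C)=[N:5]/C.C[C:3]#[CH:8]>>CC[N:1]1[N:7](C)[N:5](C)[CH:8]=[C:3]1C`. The step drawn here, read from left to right, is a 1,3-dipolar cycloaddition of an azimine to an alkyne. What do you have on the left? The azimine `CC[N-:1]/[N+:7](C)=[N:5]/C` is a chain of three nitrogens: N1 carries an ethyl group and the negative charge, the middle nitrogen N7 carries a methyl group and the positive charge, and N5 carries a methyl group and is drawn with a double bond to N7. Its partner, the alkyne `[CH:8]#[C:3]C`, has a triple bond between C3 and C8; C3 carries a methyl group and C8 a hydrogen. And on the right? The product `CC[N:1]1[C:3](C)=[CH:8][N:5](C)[N:7]1C` is one molecule with no formal charges, built on a five-membered ring of three nitrogens and two carbons. Which bonds are new? Two bonds form: N1-C3 joins the ethyl-bearing nitrogen to the methyl-bearing carbon, and N5-C8 joins a methyl-bearing nitrogen to the carbon with the hydrogen. Which bonds are gone? None breaks outright: N5-N7 drops to a single bond, and C8-C3 is a double bond in the product. Electronic energies in the gas phase are used throughout; a reaction energy is the difference between the separate, relaxed molecules of the two sides; the geometries come from B3LYP-D3(BJ)/def2-SVP and stay the same at both levels. This step's reaction energy reads -51.0 kcal/mol at M06-2X/def2-TZVP and -53.4 kcal/mol at ωB97M-V/def2-TZVP; the shift is -2.4 kcal/mol. In this class, with 413 steps counted, the shift has a median of -2.8 kcal/mol, eight of ten from -3.7 kcal/mol to -1.8 kcal/mol; among those counted, this step lies inside that span. With a further step of this class in hand, take 2.8 kcal/mol off the value at M06-2X/def2-TZVP, and the result estimates that step's reaction energy at ωB97M-V/def2-TZVP, usually to within 1.0 kcal/mol, that span's farthest reach from its median; such a margin covers the move from one level to the other and says nothing of the error left at the second. Worked on this step, -51.0 kcal/mol less 2.8 kcal/mol makes -53.8 kcal/mol; the calculation at ωB97M-V/def2-TZVP has -53.4 kcal/mol, 0.4 kcal/mol away, inside the margin.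

How often such an estimate holds was counted on some computed cases of the class; for further cases it may hold less often.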